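`C/[N:3]=[C:6](\CC#N)[O:7][c:1]1ccccc1`

Bonds to track: C1-N3 and C1-O7, both read off `C/[N:3]=[C:6](\CC#N)[O:7][c:1]1ccccc1>>C[N:3]([C:6](CC#N)=[O:7])[c:1]1ccccc1`. As drawn, from left to right, this step is a Chapman rearrangement. On the left stands one neutral molecule, `C/[N:3]=[C:6](\CC#N)[O:7][c:1]1ccccc1`, an aryl imidate. Its unsubstituted phenyl ring is attached through C1 to O7, and O7 is attached to C6. N3 is the imine nitrogen, carrying a methyl group and joined to C6 by a double bond. On the right stands one neutral molecule as well, `C[N:3]([C:6](=[O:7])CC#N)[c:1]1ccccc1`, a tertiary amide. C1-N3 is the new bond, and C1-O7 is lost. C1 is the ring carbon that bears the heteroatom, bonded to O7 on the left and to N3 on the right, and it carries no hydrogen on either side. N3 and O7 are both bonded to C6, which puts the old and the new partner of C1 on one and the same carbon. C6-N3 drops to a single bond, and O7-C6 rises to a double bond. On the right O7 is a carbonyl oxygen, bonded to C6 alone, and N3 is an amide nitrogen with three single bonds, one of them to C1. The cyanomethyl group sits on C6, its methylene carbon linking C6 to the cyano group. No atom bears a formal charge on either side. Both reaction energies are taken between the reactant and the product, each at its lowest located minimum, the reactant side's energy being taken off the product side's; throughout this class one molecule becomes another; energies, geometries and harmonic frequencies alike come from B3LYP-D3(BJ)/def2-SVP, gas phase. In electronic energy the reaction energy is -23.1 kcal/mol, with zero-point energy -22.3 kcal/mol: this step's correction comes to +0.8 kcal/mol. Zero-point energy is what vibrations hold even at absolute zero; as many molecules leave as entered, and what changes is how stiff the vibrations are. Over all 14,077 computed steps in which one molecule becomes another, whatever their class, none larger than 26 non-hydrogen atoms, the corrections have their median at 0.0 kcal/mol; -0.9 kcal/mol to +1.8 kcal/mol holds four in five; for a step whose class is not counted, that gives: the electronic reaction energy as it stands, margin 1.8 kcal/mol. For the 151 steps counted in this class alone the correction has a median of +0.6 kcal/mol and spans +0.3 kcal/mol to +0.8 kcal/mol in four cases of five; this step lies at the upper end of that range. The class's rule gives a further step's reaction energy with zero-point energy as its electronic reaction energy plus 0.6 kcal/mol, give or take 0.3 kcal/mol, as far as that range reaches from the median; it is the correction's spread that the margin measures: how accurate the reaction energy is at this level is another matter. Worked on this step, the rule by the count of molecules keeps -23.1 kcal/mol; computed: -22.3 kcal/mol; 0.8 kcal/mol apart, inside the count's margin of 1.8 kcal/mol. By the class's rule the estimate is -23.1 kcal/mol plus 0.6 kcal/mol, or -22.5 kcal/mol: a gap of 0.2 kcal/mol to the computed -22.3 kcal/mol, inside that rule's margin of 0.3 kcal/mol; here the class's rule comes nearer.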